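`[O-:1][NH+:7]=[CH2:3].[H]/N=[CH:8]/C`

Two bonds have to be made in this case, C3-C8 and O1-H8, and one has to be broken, C8-H8. The partners are `[O-:1][NH+:7]=[CH2:3]`, in which a methylene carbon C3 is doubly bonded to a positively charged N7 that carries the negatively charged O1, and `[H]/N=[CH:8]/C`, an imine whose carbon C8 holds a methyl group and the hydrogen H8. The product is `[H]/N=[C:8](/C)[CH2:3][NH:7][OH:1]`. In it C8 keeps its double bond to the imine nitrogen, has given up H8 and is attached to C3; the former H8 now sits on O1; and C3-N7, drawn double in the reactant, drops to a single bond. The formal charges on N7 and O1 are gone in the product as drawn. The atoms that take part, O1, N7, C3, C8 and H8, form a ring of five atoms at the transition state.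

The drawn structures leave several matters open. Where on the path does the transition state lie? How far along are the carbon-carbon bond and the transfer of the hydrogen when it is reached? Does the path pass through separate stages? How high is the barrier?

Some conventions are needed for what comes next: the charges are IAO charges and the bond orders are of Wiberg's kind, in the IAO basis. For the energies, the level is B3LYP-D3(BJ)/def2-SVP in the gas phase and the energies are given in electronic energy, unless something else is named; a barrier is counted from the complex of the two partners.

The place to begin is the reactant end of the path, where the distances of C3 from C8 and of H8 from O1 are the quantities of interest. In the calculation, 4% into the stretch of the path in which the bonds change, the electronic energy at B3LYP-D3(BJ)/def2-SVP in the gas phase stands at 13.5 kcal/mol above the complex of the two partners; C3-C8 is 2.51 Å long (bond order 0.06), O1-H8 is 1.88 Å long (0.05), C8-H8 is 1.10 Å long (0.88).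

The next thing to locate is the saddle point itself. On the computed path, the transition state comes at 55% of the stretch of the path in which the bonds change, and judged by how far the bond changes have come, the transition state is central. As to the two new bonds there, C3-C8 and O1-H8 are about equally far along at the transition state. For the hydrogen, held between the carbon it leaves and the oxygen that receives it, C8-H8 and O1-H8 are about equally far along at the transition state. On the question of stages, along the path the bonds change in one stage.

Beyond the saddle point the matter of interest is where H8 stands relative to O1 and C8, and what separation remains between C3 and C8. The profile shows that 75% into the stretch of the path in which the bonds change, the electronic energy at B3LYP-D3(BJ)/def2-SVP in the gas phase stands at 18.9 kcal/mol above the complex of the two partners; C3-C8 is 1.91 Å long (bond order 0.75), O1-H8 is 1.00 Å long (0.76), C8-H8 is 1.75 Å long (0.11).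

There remains the height of the barrier. The path's own level gives a 37.5 kcal/mol barrier in electronic energy above the complex of the two partners at B3LYP-D3(BJ)/def2-SVP in the gas phase. A single-point evaluation on the same geometries yields a 39.7 kcal/mol barrier in electronic energy above the complex of the two partners at ωB97M-V/def2-TZVP//B3LYP-D3(BJ)/def2-SVP in the gas phase.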